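`C[c:6]1[c:5](O)[n:8][nH][c:7]1O`

Make and break, by label: C7-N8, C7-C6, C5-C6 and C5-N8 are the bonds to watch in `C[c:6]1[c:5](O)[n:8][nH][c:7]1O>>C[C:6]1=[C:5](O)[N:8]2N[C:7]21O`. The bonds that change in this step: a carbon-nitrogen bond forms, an aromatic carbon-carbon bond becomes a double bond, an aromatic carbon-carbon bond becomes a single bond, two aromatic carbon-nitrogen bonds become single bonds and an aromatic nitrogen-nitrogen bond becomes a single bond; the members of its class, steps that start from one molecule, drawn from two public data sets and recomputed here, share this pattern. Membership goes by the changing bonds and by which of them share an atom, not by what else the molecule bears; the largest member has 10 non-hydrogen atoms.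

The reactant is one neutral molecule, a pyrazole: a five-membered ring of C5, C6, C7, N8 and a second nitrogen, which carries a hydrogen. C5 bears a hydroxyl group, C7 bears another hydroxyl group, and C6, the ring carbon between them, bears a methyl group. N8 carries no hydrogen and is bonded to C5 and the second nitrogen. C7 and N8 are both ring neighbours of that second nitrogen. C7-N8 forms across the ring. C5-C6 rises to a double bond. C7-C6 drops to a single bond, and C5-N8 drops to a single bond. The product is bicyclic: a three-membered ring of C7, N8 and the second nitrogen shares the new bond with a four-membered ring of C5, C6, C7 and N8. C7 now bears its hydroxyl group and three ring bonds, to C6 and to each nitrogen, and N8 bears three ring bonds as well.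

On geometries from B3LYP-D3(BJ)/def2-SVP throughout: electronic energies in the gas phase, with barriers from the minimum at the reactant end of the path. This step's barrier reads 87.8 kcal/mol at B3LYP-D3(BJ)/def2-SVP and 82.6 kcal/mol at ωB97M-V/def2-TZVP, a move by -5.2 kcal/mol. For that change the class's median is -5.1 kcal/mol over 55 steps computed alike; eight of ten lie between -5.6 kcal/mol and -4.1 kcal/mol; this step lies inside that span. Take the barrier at B3LYP-D3(BJ)/def2-SVP of a next step computed alike and add the median of its class; the barrier at ωB97M-V/def2-TZVP should lie within 1.0 kcal/mol of that: the sum lay that near in eight of ten or more of the steps counted. Taken as it is, this step's barrier at B3LYP-D3(BJ)/def2-SVP misses the one at ωB97M-V/def2-TZVP by 5.2 kcal/mol; with the median added it reads 82.7 kcal/mol and misses by 0.1 kcal/mol: within the allowance. This step is itself among the 55 steps counted.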